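`CC[n:6]1[n:8][c:3](-c2cccc(OC)c2)[o:5][c:1]1=O`

Student: When the group on C3 of this ring changes from 3-methoxyphenyl to 4-(methoxycarbonyl)phenyl, what happens to the barrier for losing carbon dioxide?

Tutor: Begin with the drawing. The 3-methoxyphenyl member is `CC[n:6]1[n:8][c:3](-c2cccc(OC)c2)[o:5][c:1]1=O`. The ring has five atoms. An ethyl group sits on N6, a carbonyl oxygen on C1, and the aryl group on C3. The other member, `CC[n:6]1[n:8][c:3](-c2ccc(C(=O)OC)cc2)[o:5][c:1]1=O`, carries the 4-(methoxycarbonyl)phenyl group on C3 and is otherwise identical. The step as drawn for the 3-methoxyphenyl member is `CC[n:6]1[n:8][c:3](-c2cccc(OC)c2)[o:5][c:1]1=O>>CC[N-:6][N+:8]#[C:3]c1cccc(OC)c1.O=[C:1]=[O:5]`. C3-O5 breaks and N6-C1 breaks, and carbon dioxide leaves. The changed group stands directly on an atom that loses a bond.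

One would expect C3 to turn electron-poor and partly cationic as C3-O5 lengthens. The forecaster reasoned that a group pulling density from C3 through conjugation should raise the barrier. The para ester group was expected to do just that. The meta methoxy group was expected to behave almost like a plain phenyl. The forecaster concluded that the 3-methoxyphenyl member would have the lower barrier. The forecaster reasoned that neither group would polarize strongly and that the aryl ring would spread the effect over several atoms, so the separation should stay small.

Unless something else is named, an energy here is an electronic energy at ωB97M-V/def2-TZVP on geometries from B3LYP-D3(BJ)/def2-SVP in the gas phase, and a barrier is counted from the minimum at the reactant end of the path. On the ordering of the two members, the blind forecast that the 3-methoxyphenyl member would have the lower barrier holds: the barrier in electronic energy above the minimum at the reactant end of the path at ωB97M-V/def2-TZVP//B3LYP-D3(BJ)/def2-SVP in the gas phase for the 4-(methoxycarbonyl)phenyl member, 61.3 kcal/mol, is higher than that for the 3-methoxyphenyl member, 60.1 kcal/mol. The blind forecast of 1.2 kcal/mol for the gap by which the 3-methoxyphenyl member would lie below the other, both barriers taken in electronic energy above the minimum at the reactant end of the path at ωB97M-V/def2-TZVP//B3LYP-D3(BJ)/def2-SVP in the gas phase, came out exactly right, which counts as a hit. In the calculation, the barrier in electronic energy above the minimum at the reactant end of the path at ωB97M-V/def2-TZVP//B3LYP-D3(BJ)/def2-SVP in the gas phase of the 3-methoxyphenyl member lies 1.2 kcal/mol below that of the 4-(methoxycarbonyl)phenyl member.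

Now look at each transition state, one member at a time. Charges are IAO charges and bond orders are Wiberg bond orders in the IAO basis, at B3LYP-D3(BJ)/def2-SVP. The changed group stands on C3. The bond to ask about is C3-O5, and its partner is N6-C1. At the transition state of the 3-methoxyphenyl member, N6-C1 is less advanced than C3-O5, and at the transition state of the 4-(methoxycarbonyl)phenyl member, C3-O5 is further along than N6-C1. Along the path, the transition state is late in both members. Setting the two structures side by side, the two members are about the same in the share of its change in bond order that C3-O5 has made, the share of its change in bond order that N6-C1 has made, the charge on C3, the charge on N6, the charge on C1 and the charge on O5, all at the transition state.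

At the far end of the path, the reaction energy in electronic energy between the minima at the two ends of the path at ωB97M-V/def2-TZVP//B3LYP-D3(BJ)/def2-SVP in the gas phase for the 4-(methoxycarbonyl)phenyl member, 48.9 kcal/mol, and that for the 3-methoxyphenyl member, 48.9 kcal/mol, are about the same.

One last pair of numbers remains for you to set beside the barriers above: the 3-methoxyphenyl member has a 54.2 kcal/mol barrier in electronic energy above the minimum at the reactant end of the path at B3LYP-D3(BJ)/def2-SVP in the gas phase for the 3-methoxyphenyl member, and the 4-(methoxycarbonyl)phenyl member has a 54.9 kcal/mol barrier in electronic energy above the minimum at the reactant end of the path at B3LYP-D3(BJ)/def2-SVP in the gas phase for the 4-(methoxycarbonyl)phenyl member.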